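Picture somebody who is handed two drawn molecules and nothing else. The forecaster thought at once of a single ring closure in which a three-atom unit adds across a triple bond. Before you follow that thought, you need names: partner A is `[O-:6][N+:2]#[C:4]c1ccc(F)cc1`, which bears N2, C4 and O6, and partner B is `COC(=O)[C:3]#[C:1]C(F)(F)F`, which bears C1 and C3. Look at the drawings with me. In `Fc1ccc([C:4]#[N+:2][O-:6])cc1` the atoms C4, N2 and O6 stand in a row, with the fluorophenyl ring on C4 and the formal negative charge on O6. In `COC(=O)[C:3]#[C:1]C(F)(F)F` the carbon C3 carries the ester group, and C1 carries the trifluoromethyl group. What has to happen? C4-C3 forms and O6-C1 forms, and the ring in `COC(=O)c1c(-c2ccc(F)cc2)noc1C(F)(F)F` counts five atoms as drawn.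

How did the reasoning go on from there? The forecaster mistook C4 for the nucleophilic end of its partner, which in a nitrile oxide is the oxygen, and wrongly reasoned that the ester should make C3 the better acceptor, whereas an ester activates the far carbon, here C1. It reasoned that the trifluoromethyl group would pull on C1 as well. With two such groups on the alkyne, the forecaster expected a narrow frontier orbital gap and a strongly exothermic reaction. The forecaster argued that these two points should give an early transition state and a barrier on the low side for this kind of addition. It expected the carbon-carbon contact to be the stronger interaction and the more advanced one, and it expected the carbon-oxygen contact to be the longer of the two. The forecaster thought that counting from the complex of the two molecules would add some binding to the climb.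

Now to the calculated saddle point, where the reacting atoms form a ring of five atoms. Where does the carbon-carbon contact stand? The optimised structure has a C4-C3 distance of 2.29 Å at the transition state. On that distance, the forecast of 2.25 Å for C4-C3 came out 0.04 Å too short, which counts as a hit. And the oxygen end? There the same geometry shows an O6-C1 distance of 2.13 Å. The forecast of 2.45 Å for O6-C1 came out 0.32 Å too long. For scale, the ring once closed has a C4-C3 distance of 1.44 Å at the product end of the path and an O6-C1 distance of 1.33 Å.

Lengths are one measure; you can also ask how much bonding there is. A word on the terms: the bond orders are of Wiberg's kind, in the IAO basis and the charges are IAO charges, at B3LYP-D3(BJ)/def2-SVP. By that count, the bond order of C4-C3 at the transition state, 0.22, and that of O6-C1, 0.26, are about the same. Set against the whole change of each bond, C4-C3 stands at 18% of its change in bond order at the transition state, and O6-C1 stands at 21% of its change in bond order. Over both, the two forming bonds have made 20% of their change in bond order on average. As to the place of the saddle point on the path, the blind forecast that the transition state would be early holds: the saddle point is early.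

Does charge move between the two molecules? In the calculation, partner A has given up 0.11 e of charge at the transition state, and partner B has taken up 0.11 e of charge at the transition state. The orbital energies can be set beside this: the gap from the HOMO of partner B to the LUMO of partner A at B3LYP-D3(BJ)/def2-SVP, 6.8 eV, is larger than the gap from the HOMO of partner A to the LUMO of partner B at B3LYP-D3(BJ)/def2-SVP, 4.4 eV.

That leaves the energies, and here you need a convention: unless something else is named, an energy here is an electronic energy with zero-point energy at ωB97X-D/def2-TZVP on geometries from B3LYP-D3(BJ)/def2-SVP in the gas phase, and a barrier is counted from the complex of the two partners. What does it cost to bring each molecule into the shape it has at the saddle point? The answer comes as a comparison: the electronic distortion energy of partner B at B3LYP-D3(BJ)/def2-SVP in the gas phase, 7.0 kcal/mol, is smaller than that of partner A, 16.4 kcal/mol. The books then close as follows: the 16.4 kcal/mol of electronic energy to distort partner A, the 7.0 kcal/mol of electronic energy to distort partner B and the electronic interaction energy of -19.9 kcal/mol between them add up to the barrier of 3.5 kcal/mol in electronic energy above the separated molecules at B3LYP-D3(BJ)/def2-SVP in the gas phase. Across the whole path the calculation finds a -73.7 kcal/mol reaction energy in electronic energy with zero-point energy between the minima at the two ends of the path at ωB97X-D/def2-TZVP//B3LYP-D3(BJ)/def2-SVP in the gas phase. How high is the climb from the complex? It comes out as a barrier of 15.9 kcal/mol in electronic energy with zero-point energy above the complex of the two partners at ωB97X-D/def2-TZVP//B3LYP-D3(BJ)/def2-SVP in the gas phase. Against this figure, the blind forecast of 12.0 kcal/mol for the barrier in electronic energy with zero-point energy above the complex of the two partners at ωB97X-D/def2-TZVP//B3LYP-D3(BJ)/def2-SVP in the gas phase came out 3.9 kcal/mol too low.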